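`C[C:9]([CH3:2])=[C:8](C)[N-:5][N+:7]#[C:1]c1ccoc1`

The bonds to be made and broken are H2-C1 and H2-C2, in `C[C:9]([CH3:2])=[C:8](C)[N-:5][N+:7]#[C:1]c1ccoc1>>C[C:9](=[CH2:2])/[C:8](C)=[N:5]\[N:7]=[CH:1]\c1ccoc1`. The step drawn here, read from left to right, is a [1,6] shift of hydrogen from a methyl group, cis to the dipole on the far carbon of the vinyl group, to the nitrile carbon of an N-vinyl nitrile imine, giving an azine. This shift is one of two rival steps of this nitrile imine, and this calculation does not show it to beat the other, ring closure to a 4H-pyrazole. In the reactant, C1 carries a furan ring, joined through a ring carbon that is not bonded to the oxygen, and a triple bond to N7. N7 bears the formal positive charge and N5 the formal negative charge. N5 is bonded to C8, which also carries a methyl group and a double bond to C9. C9 carries two methyl groups, and one of them is C2 with its hydrogen H2. H2 passes from C2 to C1: H2-C1 forms and H2-C2 breaks. N7-C1 drops to a double bond. C8-N5 rises to a double bond, C9-C8 drops to a single bond, and C2-C9 rises to a double bond. C2 is now a methylene end on C9, beside the other methyl group. The product carries no formal charge, and its chain runs C2, C9, C8, N5, N7, C1. As its zero a barrier has the reactant at its lowest located minimum; barriers are told in electronic energy, at B3LYP-D3(BJ)/def2-SVP; the structures are the gas-phase ones throughout, and a solvent model is laid on them in single-point calculations. This step's barrier stands at 23.7 kcal/mol in the gas phase and at 22.9 kcal/mol in a conductor-like polarizable continuum model of acetonitrile: a change of -0.8 kcal/mol. With 99 steps of this class counted, the shifts centre on a median of -0.7 kcal/mol, with eight of ten inside -1.1 kcal/mol to -0.3 kcal/mol; this step belongs to those counted and lies within that span. Should a further step of the class come up, the class's rule gives that step's barrier in the conductor-like model of acetonitrile as the one in the gas phase less 0.7 kcal/mol, the margin being 0.4 kcal/mol, the span's greatest distance from the median; that margin is on the change of medium alone; at 0.4 kcal/mol the margin is over half of the median's 0.7 kcal/mol: the rule says which way the barrier shifts rather than how far. Carried out on this step, the rule gives 23.7 kcal/mol less 0.7 kcal/mol, that is 23.0 kcal/mol; the calculation in the conductor-like model of acetonitrile gives 22.9 kcal/mol, so that 0.1 kcal/mol lies between the two, inside the margin; the barrier in the gas phase, left as it is, lies 0.8 kcal/mol from the value computed in the conductor-like model of acetonitrile.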